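`CO[B:1](OC)[CH2:7][CH:2]=[CH2:4].FC(F)[CH:3]=[O:5]`

The ring of atoms in which the bonds change has six members, B1, C7, C2, C4, C3 and O5, and it takes the boat form at the saddle point of this reaction: `CO[B:1](OC)[CH2:7][CH:2]=[CH2:4].FC(F)[CH:3]=[O:5]>>CO[B:1](OC)[O:5][C@H:3](C(F)F)[CH2:4][CH:2]=[CH2:7]`. One partner is dimethyl allylboronate: boron B1 carries two methoxy groups and the methylene carbon C7, and C7 is joined to C2, which is double-bonded to the terminal methylene carbon C4. The other partner is difluoroacetaldehyde: its carbonyl carbon C3, double-bonded to O5, carries one hydrogen and a difluoromethyl group. The terminal carbon of the allyl chain binds the carbonyl carbon: C4-C3 forms, and C4-C2 drops to a single bond. The carbonyl oxygen binds boron: B1-O5 forms, and O5-C3 drops to a single bond. At the other end of the chain, C7-B1 breaks, and C2-C7 rises to a double bond. In the product, B1 bears three oxygens, C3 is a stereocentre bearing O5 and C4, and C7 is a terminal methylene carbon.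

For this reaction's class there is a card (the numbers of one class's reactions, counted together), made from 37 reactions that we computed ourselves; as drawn, each is an allylboration of an aldehyde; they all pair 2-allyl-1,3,2-dioxaborolane with an aliphatic aldehyde, or a dimethyl allylic boronate with an aliphatic aldehyde or oxazole-2-carbaldehyde; where a reaction has more than one path, the card counts the one that passes through a boat-shaped saddle point. Energies are electronic energies at ωB97M-V/def2-TZVP//B3LYP-D3(BJ)/def2-SVP in the gas phase; a barrier counts from the separated molecules. 11.7 kcal/mol is the card's median barrier, and 9.1 kcal/mol to 14.3 kcal/mol holds eight of ten of its barriers. How far the median of the others carries as an estimate, the members show: left out in turn and given it, they are missed by 1.8 kcal/mol on the mean; for 62% of them it lies within two kcal/mol. Without this reaction in the count the card's median, its estimate, is 11.7 kcal/mol. This reaction's own calculation finds a barrier of 9.0 kcal/mol. Held against the range that eight in ten of the card's barriers fill, this barrier lies at its lower edge, within 0.1 kcal/mol of that end. The estimate is 2.7 kcal/mol too high; this miss is larger than the card's mean error, 1.8 kcal/mol. At the saddle point, in eight of ten of the card's reactions C4-C3 measures between 2.22 Å and 2.38 Å; the card's estimate is 2.27 Å, the calculated length 2.40 Å; in eight of ten of the card's reactions B1-O5 measures between 1.52 Å and 1.62 Å; the card's estimate is 1.56 Å, the calculated length 1.68 Å; in eight of ten of the card's reactions C7-B1 measures between 1.72 Å and 1.81 Å; the card's estimate is 1.77 Å, the calculated length 1.70 Å.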